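`COc1cccc([C@:6]2(C)[CH2:5][C:4](=O)[O:2]2)c1`

Two bonds have to be broken, C5-C4 and C6-O2, in the reaction `COc1cccc([C@:6]2(C)[CH2:5][C:4](=O)[O:2]2)c1>>COc1cccc([C:6](C)=[CH2:5])c1.O=[C:4]=[O:2]`. As drawn, from left to right, this step is a loss of carbon dioxide from a beta-lactone ([2+2] cycloreversion to an alkene). The reactant, `COc1cccc([C@:6]2(C)[CH2:5][C:4](=O)[O:2]2)c1`, is one molecule that holds a four-membered lactone ring and a benzene ring. The lactone ring runs from C6 through C5 and C4 to O2, and O2 is bonded back to C6. C6 is a quaternary ring carbon: beyond C5 and O2 it bears a methyl group and the aryl group, and it is a stereocentre as drawn. The aryl group is a benzene ring with a methoxy group meta to C6. C5 is a methylene carbon, bonded to C6 and C4 and bearing two hydrogens. C4 is the carbonyl carbon of the lactone: it bears an exocyclic oxygen, and its single bonds go to C5 and O2. O2 is the ring oxygen, bonded to C4 and C6. The bonds of the methyl group, the methoxy group and the benzene ring stay as drawn. C5-C4 and C6-O2 lie on opposite sides of the lactone ring, and both break in the same step. The other two ring bonds change in order: C5-C6 rises to a double bond, and O2-C4 rises to a double bond. One molecule gives two. In `[CH2:5]=[C:6](C)c1cccc(OC)c1` the new double bond joins C6 and C5: C6 now bears the methyl and aryl groups, and C5 is a methylene end. In `O=[C:4]=[O:2]`, carbon dioxide, C4 now bears two double bonds to oxygen, one of them to O2. The geometries come from B3LYP-D3(BJ)/def2-SVP; the barriers, electronic energies in the gas phase, count from the reactant at its lowest located minimum. This step's barrier is 31.4 kcal/mol at B3LYP/def2-SVP and 30.1 kcal/mol at B3LYP-D3(BJ)/def2-SVP: it moves by -1.3 kcal/mol. In its class, 166 steps computed alike, the same change comes to -0.8 kcal/mol in the median and to between -1.3 kcal/mol and -0.5 kcal/mol in eight of ten: this step lies at the lower edge of that span. For a next step of this class computed alike: add the class's median to the barrier at B3LYP/def2-SVP and allow for 0.5 kcal/mol: so near the sum came to the barrier at B3LYP-D3(BJ)/def2-SVP in eight of ten or more of these steps. For this step the sum is 30.6 kcal/mol and the barrier at B3LYP-D3(BJ)/def2-SVP 30.1 kcal/mol: 0.5 kcal/mol apart, within the allowance.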